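`[CH:6]#[N+:2][O-:7].O=C1CCC[CH:1]=[C:5]1Cl`

Two bonds have to be made, C6-C5 and O7-C1, and both form in this one step, which joins the two reactants; C6-N2 drops to a double bond and C5-C1 drops to a single bond. No bond breaks as drawn, and N2-O7 is drawn as a single bond on both sides of the arrow. The first reactant, `[CH:6]#[N+:2][O-:7]`, is a chain of three heavy atoms. Its carbon, C6, carries one hydrogen and a triple bond to N2; N2 bears a formal positive charge, and O7, bonded to N2, bears a formal negative charge. C6 has no substituent beyond that hydrogen. The second reactant, `O=C1CCC[CH:1]=[C:5]1Cl`, is a six-membered carbocyclic ketone. Its ring holds the carbonyl carbon, C5, C1 and three methylene groups, and C5-C1 is its double bond. C5 carries a chlorine and is bonded to the carbonyl carbon, while C1 carries one hydrogen and is bonded to a methylene group.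

The product, `O=C1CCC[C@@H:1]2[O:7][N:2]=[CH:6][C@:5]12Cl`, is a neutral bicycle. C1, O7, N2, C6 and C5 make up a new ring of five atoms, in which O7 and N2 are neighbours, and this ring shares the bond C5-C1 with the six-membered ring. The chlorine stays on C5, whose four neighbours are the chlorine, the carbonyl carbon, C6 and C1. The hydrogen stays on C1, which is also bonded to O7, C5 and a methylene group. C6 keeps its hydrogen. The ketone and the three methylene groups stay in the six-membered ring, and C1 and C5 are drawn as stereocentres. For this reaction's class there is a card, counted over 51 reactions that we computed ourselves; as drawn, each is a 1,3-dipolar cycloaddition of a nitrile oxide to an alkene, and each has a path that joins its two ends; all of them pair a nitrile oxide with a cyclic enone, and vary in the group on the nitrile oxide's carbon and in the group on the double-bond carbon beside the carbonyl carbon of the cyclohexenone. Energies are electronic energies at ωB97M-V/def2-TZVP//B3LYP-D3(BJ)/def2-SVP in the gas phase; a barrier counts from the separated molecules. From 8.6 kcal/mol to 14.5 kcal/mol run the middle eight tenths of the card's barriers; the median of all is 12.2 kcal/mol. The card's test on itself: each member is left out in turn and given the median of the others; the mean absolute error is 2.0 kcal/mol, and 57% of the estimates lie within two kcal/mol. Left out in its turn, this reaction is given 12.1 kcal/mol. Computed for this reaction itself, the barrier is 13.5 kcal/mol. Among the card's barriers this one lies inside the span that holds eight of ten. The estimate came out 1.4 kcal/mol too low, a miss smaller than the card's mean error of 2.0 kcal/mol. At the saddle point, C6-C5: between 2.12 Å and 2.28 Å in eight of ten of the card's reactions, 2.21 Å by the card's estimate, 2.17 Å in the calculation; O7-C1: between 2.20 Å and 2.56 Å in eight of ten of the card's reactions, 2.33 Å by the card's estimate, 2.23 Å in the calculation. By how far its bonds have changed, this is an early transition state.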